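What is the barrier of this step in two kinds of calculation, and what do I allow for on a next step of its class?

Read the groups off the drawing, starting from the whole reaction: `C[NH:9][NH:5][CH:1](N)[CH2:3]C>>C/[N:9]=[NH+:5]/[CH-:1]N.C[CH3:3]`. A class here gathers steps in which the same bonds change; in this step a carbon-hydrogen bond forms, a carbon-carbon bond breaks, a hydrogen-nitrogen bond breaks and a nitrogen-nitrogen single bond becomes a double bond; its fellow members are steps that start from one molecule, from a public data set, recomputed here. Of a structure only the changing bonds, and which of them have an atom in common, decide on membership; 10 non-hydrogen atoms is the largest member's size.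

The reactant `C[CH2:3][CH:1](N)[NH:5][NH:9]C` is a substituted hydrazine. C1 is a saturated carbon that bears one hydrogen, an amino group and an ethyl group, and C3 is the methylene carbon of that ethyl group, with a methyl group as its other carbon neighbour. C1 is also joined to N5, a nitrogen with one hydrogen of its own. N5 is joined to N9, and N9 bears a methyl group and the hydrogen H9. One neutral molecule enters the step, and two molecules come out of it. C1-C3 breaks, which takes the ethyl group off C1. N9-H9 breaks, and H9 passes to C3, where C3-H9 forms. At the transition state the reacting atoms C1, N5, N9, H9 and C3 form a ring of five atoms. The carbon fragment leaves as ethane, `CC`. N5-N9 rises to a double bond in `C/[N:9]=[NH+:5]/[CH-:1]N`, where N5 bears a formal positive charge and C1 a formal negative charge.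

The geometries come from B3LYP-D3(BJ)/def2-SVP; the barriers, electronic energies in the gas phase, count from the minimum at the reactant end of the path. At B3LYP-D3(BJ)/def2-SVP this step's barrier is 60.4 kcal/mol, at ωB97M-V/def2-TZVP 69.2 kcal/mol: a move by +8.8 kcal/mol. Of its class 57 steps are computed alike: for them that move has a median of +7.3 kcal/mol, and eight of ten lie between +5.9 kcal/mol and +8.8 kcal/mol: this step lies at the upper edge of that span. For a next step of this class computed alike, add the class's median to its barrier at B3LYP-D3(BJ)/def2-SVP and allow 1.5 kcal/mol either way for the barrier at ωB97M-V/def2-TZVP: in the class itself that held for eight of ten or more of the steps. If nothing is added, this step's barrier at B3LYP-D3(BJ)/def2-SVP is 8.8 kcal/mol off the one at ωB97M-V/def2-TZVP; adding the median gives 67.7 kcal/mol and leaves 1.5 kcal/mol: within the allowance. The 57 steps counted include this step.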